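I begin with what the forecaster could see: the two reactants, the product, the list of bonds that change, the method and the medium. It saw no energy and no length from the calculation.

Let me look at the same drawings. The reactants are `[H]/[N:7]=[C:4](\C)O` and `C[CH:8]=O`. The product is one molecule, `C[C:8](=O)[NH:7][CH:4](C)O`. N7 is doubly bonded to C4 in the reactant. C4 carries a methyl group and a hydroxyl group. C8 is the carbonyl carbon of the aldehyde, and H8 sits on it. I compare the two sides. N7-C8 forms. C4-H8 forms. C8-H8 breaks. C4-N7 drops to a single bond. The reacting atoms are N7, C8, H8 and C4, so they make a ring of four atoms at the saddle point.

Now the forecaster's reasoning. The forecaster pictured H8 as a hydride held between two carbons. It reasoned that the forming nitrogen-carbon bond would hold those two carbons close, so that the angles at H8 would be compressed. It expected that neither partial bond to H8 could take up its ideal geometry. On the barrier, the forecaster reasoned that such a four-centre transfer should cost more than an ordinary nucleophilic addition. The forecaster thought the hydroxyl group on C4 would make N7 a better nucleophile and C4 a willing acceptor, though the latter is probably mistaken, since the hydroxyl group's π donation makes C4 less electrophilic. It expected the methyl group on C8 to matter little for the hydride donation. The forecaster judged that these effects would not remove the penalty of the small ring. For C8-H8 it expected a clearly stretched bond. For N7-C8 it expected a partly formed bond, since the forecaster thought that heavy-atom bonding would be somewhat less advanced than the hydrogen transfer. The forecaster judged making and breaking to be about equally advanced, and it guessed a central transition state.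

Now the geometry. The calculation gives C4-H8 at 1.61 Å and N7-C8 at 1.68 Å and C8-H8 at 1.28 Å at the transition state. For the bonding I need a convention: bond orders are Wiberg bond orders in the IAO basis and charges are IAO charges, at B3LYP-D3(BJ)/def2-SVP on the data set's geometries. The calculation gives a bond order of 0.64 for N7-C8 at the transition state and a bond order of 0.56 for C8-H8. On how far each has come: N7-C8 has made 56% of its change in bond order, and C8-H8 has made 38% of its change in bond order. For the new bond to hydrogen, C4-H8 has made 28% of its change in bond order. I note that N7-C8 is further along than C4-H8 at the transition state. The forecaster's guess that heavy-atom bonding would be less advanced than the hydrogen transfer does not hold. Over the set, the three forming and breaking bonds have made 41% of their change in bond order on average at the transition state.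

Now the energies, and again a convention: energies are given in electronic energy at B3LYP-D3/TZVP in the gas phase, unless something else is named, and a barrier is counted from the separate reactants, each as the data set optimised it on its own. The energies are the RGD1 data set's own, at B3LYP-D3/TZVP; the set assigned the saddle point to this reaction with a trained classifier and reports no path followed from it at a DFT level; bond orders and charges are ours, at B3LYP-D3(BJ)/def2-SVP on the data set's geometries. For the forward direction the calculation gives a barrier of 54.0 kcal/mol in electronic energy at B3LYP-D3/TZVP in the gas phase (above the separate reactants, each as the data set optimised it on its own). Between the two sides it gives a reaction energy of -20.5 kcal/mol in electronic energy at B3LYP-D3/TZVP in the gas phase (between the molecules of the two sides, each as the data set optimised it on its own). For the way back it gives a 74.5 kcal/mol reverse barrier in electronic energy at B3LYP-D3/TZVP in the gas phase (above the product as the data set optimised it on its own).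

I take the verdicts one by one. On the nitrogen-carbon distance: the blind forecast of 1.75 Å for N7-C8 at the transition state came out 0.07 Å too long, which counts as a hit. On the breaking bond to hydrogen: the forecast of 1.35 Å for C8-H8 came out 0.07 Å too long, which counts as a hit. On the look of the saddle point: the blind forecast that the transition state would be central holds: the saddle point is central. On the height: the blind forecast of 46.0 kcal/mol for the barrier in electronic energy at B3LYP-D3/TZVP in the gas phase (above the separate reactants, each as the data set optimised it on its own) came out 8.0 kcal/mol too low.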